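For the reaction `FC(F)[C:6]#[N+:1][S-:8].CC[C:9](C=O)=[CH2:2]>>CC[C@@:9]1(C=O)[S:8][N:1]=[C:6](C(F)F)[CH2:2]1`, which bonds change, what barrier does the calculation give, and what allowance does that leave for a next step of its class? As drawn, from left to right, this step is a 1,3-dipolar cycloaddition of a nitrile sulfide to an alkene.

Two bonds have to be made, C6-C2 and S8-C9, and no bond breaks outright; C6-N1 passes from a triple to a double bond, and C2-C9 drops to a single bond. In the nitrile sulfide `FC(F)[C:6]#[N+:1][S-:8]`, the chain of reacting atoms runs C6, N1, S8. C6 carries a difluoromethyl group and is triple-bonded to N1, N1 bears the formal positive charge, and S8, at the end of the chain, bears the formal negative charge and has no other bond. The alkene `[CH2:2]=[C:9](C=O)CC` is also an aldehyde. Its double bond joins C2, a methylene end with two hydrogens, to C9, which carries an ethyl group and a formyl group. The labels give the pairing of the ends: C6 meets the methylene end C2, and S8 meets C9, the alkene carbon with both substituents. The formyl group, the ethyl group and the difluoromethyl group take part in no bond change. The product `CC[C@:9]1(C=O)[CH2:2][C:6](C(F)F)=[N:1][S:8]1` contains a new five-membered ring of S8, N1, C6, C2 and C9, and both formal charges are gone. C9 is now a stereocentre bearing S8, C2, the ethyl group and the formyl group, and C2 is a methylene link in the ring.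

The geometries come from B3LYP-D3(BJ)/def2-SVP; the barriers, electronic energies in the gas phase, count from the complex of the two partners. The barriers here count from the complex to which the two molecules first bind: at B3LYP-D3(BJ)/def2-SVP it lies 8.8 kcal/mol below them, and from them the barrier would read -0.3 kcal/mol, a negative number. The depth of the complex is no sharp number here: in a double-zeta basis close partners borrow each other's basis functions, and that lowers both the complex and the transition state by a few kcal/mol against the separated molecules. 8.5 kcal/mol at B3LYP-D3(BJ)/def2-SVP, 11.4 kcal/mol at ωB97M-V/def2-TZVP: this step's barrier moves by +2.9 kcal/mol between the two. Its class, 667 steps computed alike, has a median of +2.8 kcal/mol for that change, with eight of ten from +1.7 kcal/mol to +4.0 kcal/mol: this step lies inside that span. Add the class's median to a barrier at B3LYP-D3(BJ)/def2-SVP: in eight of ten or more of these steps the sum lay within 1.2 kcal/mol of the barrier at ωB97M-V/def2-TZVP; on a next step of the class allow for as much. This step's own sum, 11.3 kcal/mol, misses its barrier at ωB97M-V/def2-TZVP by 0.1 kcal/mol: within the allowance; with nothing added the two barriers lie 2.9 kcal/mol apart; this step is one of the 667 steps counted.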